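`COC(=O)[N-:2]/[N+:5](C)=[N:8]/C.C[CH:6]=[CH2:9]>>COC(=O)[N:2]1[N:5](C)[N:8](C)[C@H:6](C)[CH2:9]1`

`C/[N:8]=[N+:5](\C)[N-:2]C(=O)C(F)(F)F.C[CH:6]=[CH2:9]>>C[N:8]1[N:5](C)[N:2](C(=O)C(F)(F)F)[CH2:9][C@H:6]1C`

Taken from left to right as drawn, each of the two reactions is a 1,3-dipolar cycloaddition of an azimine to an alkene.

One group is swapped between the two drawings: the methoxycarbonyl member has a methoxycarbonyl group on N2, and the trifluoroacetyl member has a trifluoroacetyl group there. Each group is joined to N2 through its carbonyl carbon, and that carbon bears a methoxy group in the methoxycarbonyl member and a trifluoromethyl group in the trifluoroacetyl member.

The left-hand side of each reaction has two molecules. One is the azimine, a chain of three nitrogens, N2, N5 and N8, with the negative charge drawn on N2, the positive charge on N5, and a double bond between N5 and N8. The other is the alkene, with its double bond between C6, which bears a methyl group, and the methylene carbon C9.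

The right-hand side of each reaction has one molecule, a five-membered ring of three nitrogens and two carbons, with no formal charges. Two bonds are new there: N8-C6 forms and N2-C9 forms. N8-N5 drops to a single bond, and C6-C9 drops to a single bond.

The changed group sits directly on N2, an atom whose bonds change: on the charged end of the azimine on the left, and on the ring nitrogen bonded to C9 on the right.

The reaction energies compared come from the single level B3LYP-D3(BJ)/def2-SVP, for the gas phase; right-hand side less left-hand side, taken between the separate, relaxed molecules of the two sides: that is either member's reaction energy; two reaction energies within 1.0 kcal/mol of each other are too close to call; otherwise the more negative one is named as the lower; the same structures, optimised at B3LYP-D3(BJ)/def2-SVP, are used for both kinds of energy, and the harmonic frequencies come from that level; in the free energies the temperature is 298.15 K and each molecule is an ideal gas at 1 atm; a product that is one molecule has less free motion than the two reactants had, and only the free energy counts that loss of entropy.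

In electronic energy the methoxycarbonyl member shows a reaction energy of -47.3 kcal/mol, the trifluoroacetyl member one of -44.8 kcal/mol, so that the methoxycarbonyl member lies 2.5 kcal/mol lower.

The methoxycarbonyl member has a reaction energy of -29.4 kcal/mol in free energy, the trifluoroacetyl member one of -25.5 kcal/mol: a difference of 3.9 kcal/mol, and the methoxycarbonyl member lies lower.

The difference, the trifluoroacetyl member's reaction energy less the methoxycarbonyl member's, is what a formal exchange would cost or give: the trifluoroacetyl member's reaction forwards together with the methoxycarbonyl member's backwards.

Between electronic energy and free energy the shifts in reaction energy are +17.9 kcal/mol for the methoxycarbonyl member, +19.3 kcal/mol for the trifluoroacetyl member: the difference goes from +2.5 kcal/mol to +3.9 kcal/mol, a change of 1.4 kcal/mol.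

Within the class (300 counted pairs from 222 reactions), 0.6 kcal/mol is the median size of a difference's change, 19.1 kcal/mol that of a reaction energy's shift; in eight pairs out of ten the change is 1.0 kcal/mol or less; a lower member can be named in electronic energy in 235 pairs: in free energy the same member is lower in 219, the other in none, and the call is too close in 16; this pair is one of the pairs counted for the class.

Given a further pair from this class, the difference in electronic energy serves as the estimate in free energy, to within 1.0 kcal/mol eight times out of ten; of the 235 ranked pairs the ranking survives in 219; one reaction energy alone shifts by 19.1 kcal/mol in the median, at least double the 0.6 kcal/mol of a difference; what is measured is the change of the kind of energy, not the error of the harmonic treatment.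

This pair's own difference changes by 1.4 kcal/mol between the two settings, outside the rule's 1.0 kcal/mol; in electronic energy as in free energy, the lower reaction energy belongs to the methoxycarbonyl member.

How often such an estimate holds was counted on some computed cases of the class; for further cases it may hold less often.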